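Which bonds have to be made and broken in `CO[B:9](OC)[CH2:6]/[CH:5]=[CH:1]/Cl.FC(F)C[CH:8]=[O:4]>>CO[B:9](OC)[O:4][C@H:8](CC(F)F)[C@@H:1](Cl)[CH:5]=[CH2:6]`? C1-C8 forms, a new carbon-carbon bond between the chlorine-bearing end of the double bond and the aldehyde carbon. B9-O4 forms, a new bond from boron to the carbonyl oxygen. C6-B9 breaks, and boron parts from the methylene carbon that carried it.

As drawn, from left to right, this step is an allylboration of an aldehyde.

What does each molecule bring to these bonds? The first reactant, `CO[B:9](OC)[CH2:6]/[CH:5]=[CH:1]/Cl`, is a chain of three carbons on boron. B9 carries two methoxy groups and the methylene carbon C6. C6 is joined to C5, and C5 is joined to C1 by a double bond. The second reactant, `FC(F)C[CH:8]=[O:4]`, has C8 joined to O4 by a double bond.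

What sits on the reacting atoms? C1 bears a chlorine and a hydrogen. C5 bears one hydrogen, and C6 bears two. C8 bears one hydrogen and a methylene group, and the next carbon along that chain bears two fluorines. O4 has no other substituent in the aldehyde. On boron, the two methoxy groups stay in place from start to end.

What becomes of the bonds that only change their order? C5-C6 rises to a double bond. C1-C5 drops to a single bond. O4-C8 drops to a single bond. So the carbon-carbon double bond stands at the other end of the three-carbon chain in the product, and C6 is now a terminal methylene.

What does the product look like? In `CO[B:9](OC)[O:4][C@H:8](CC(F)F)[C@@H:1](Cl)[CH:5]=[CH2:6]`, B9 is bonded to three oxygens: O4 and the two methoxy oxygens. C8 bears O4, one hydrogen, the fluorinated chain and C1. C1 bears the chlorine, one hydrogen, C8 and C5. Both C1 and C8 are drawn as stereocentres.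

What links the reacting atoms on the way there? At the saddle point they form a ring of six atoms, a chair, running through C1, C5, C6, B9, O4 and C8 and back to C1.

Counted from the complex of the two partners, the energies are electronic, at B3LYP-D3(BJ)/def2-SVP in the gas phase; how far a bond has come is measured by the share made of its change in Wiberg bond order from end to end of the path. This step's barrier is 9.6 kcal/mol and its reaction energy -38.2 kcal/mol. The saddle point has C1-C8 at 2.29 Å (bond order 0.28), B9-O4 at 1.59 Å (bond order 0.64) and C6-B9 at 1.73 Å (bond order 0.68).

On the mean the three forming and breaking bonds have come 38% of their way at the saddle point; the 67 steps of its class computed alike show a median of 38%, eight of ten between 29% and 45%: this step lies inside that span. Cut in two at their median reaction energy, -36.4 kcal/mol, these steps part so: the more downhill half has its saddle points at a median of 34%, the other half at 43%: in this class the bonds have come less far at the saddle points of the more downhill steps; this step is of the more downhill half. From class to class: of the 87 classes computed alike, the third whose median reaction energies are the most downhill (-107.9 kcal/mol to -31.5 kcal/mol) has its classes' saddle points at a median of 27%, the middle third 39%, the third at the uphill end (-9.5 kcal/mol to +39.7 kcal/mol) 51%; this step's class, at -36.4 kcal/mol, is of the first third; for related steps textbooks know this direction, the more downhill the earlier the saddle point, as the Hammond postulate. Within 9 points of the median of this step's class: there lie eight of ten or more of its steps, and so much a next step of the class has to allow for; less far the more downhill that next step is.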